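A forecaster working blind had the structures, the bonds that change, the level, the medium and the question, and it had no number from the calculation. It had no barrier, no length and no charge to go on, and every statement about the path had to come from the drawing. The reaction as drawn is `CC(C)(c1cccc(C#N)c1)[CH:8]=[O+:9][BH3-:1]>>CC(C)(c1cccc(C#N)c1)[CH2:8][O:9][BH2:1]`. As drawn, from left to right, this step is a hydride shift from boron to carbon in the Lewis adduct of a borane and a carbonyl compound.

On the left side, B1 bears three hydrogens, one of them named H1, and it is bonded to O9. The formal charges are minus on B1 and plus on O9. O9 is joined by a double bond to C8, and C8 bears one hydrogen and a quaternary carbon. That quaternary carbon carries two methyl groups and an aryl ring, and the ring has a cyano group in the meta position. On the right side, the former H1 is bonded to C8, B1 keeps O9 and two hydrogens, and the formal charges are gone. H1-C8 forms and B1-H1 breaks, while C8-O9 drops to a single bond. B1-O9 is drawn single on both sides. The aryl ring and its cyano group are drawn alike on both sides.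

The forecaster reasoned that the positive oxygen gave C8 strong cationic character. It thought that a hydride on the negatively charged boron was already held close to this electrophilic carbon. The oxygen should lose its positive charge during the step, and boron should trade a weaker bond to hydrogen for a strong bond to oxygen. The forecaster concluded that the transition state should lie early and that the barrier should be low. The forecaster judged that the quaternary group would do little for the cationic centre and would raise the barrier slightly. The remote cyano group should make C8 a touch more electrophilic and should help the transfer marginally. The forecaster expected these two small effects to leave the barrier low. For the geometry, the forecaster reasoned that B1-H1 would be stretched but not yet long. H1-C8 was expected to be somewhat longer than B1-H1 at that point.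

The energetics come next. What follows is electronic energy at ωB97M-V/def2-TZVP on geometries from B3LYP-D3(BJ)/def2-SVP in the gas phase wherever nothing else is named, with each barrier counted from the reactant at its lowest located minimum. Over the whole step the calculation gives a reaction energy in electronic energy between the separate, relaxed molecules of the two sides at ωB97M-V/def2-TZVP//B3LYP-D3(BJ)/def2-SVP in the gas phase that comes to -39.2 kcal/mol. How high is the way there? The step faces a 13.3 kcal/mol barrier in electronic energy above the reactant at its lowest located minimum at ωB97M-V/def2-TZVP//B3LYP-D3(BJ)/def2-SVP in the gas phase. The blind forecast of 8.0 kcal/mol for the barrier in electronic energy above the reactant at its lowest located minimum at ωB97M-V/def2-TZVP//B3LYP-D3(BJ)/def2-SVP in the gas phase was 5.3 kcal/mol too low.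

Geometry is the next question, taken one bond at a time. The bond that breaks has B1-H1 measuring 1.22 Å at the reactant end of the path, and the optimised structure has B1-H1 measuring 1.24 Å at the transition state. The forecast of 1.38 Å for B1-H1 was 0.14 Å too long. On the side of the bond that forms, the product carries H1-C8 measuring 1.10 Å at the product end of the path. The computed saddle geometry has H1-C8 measuring 2.10 Å at the transition state. The forecast of 1.42 Å for H1-C8 was 0.68 Å too short.

Charges and bond orders describe the same structures in electronic terms. The bond orders are of Wiberg's kind, in the IAO basis and the charges are IAO charges, at B3LYP-D3(BJ)/def2-SVP. Boron carries -0.25 e on B1 at the reactant end of the path, and the computed structure has -0.19 e on B1 at the transition state. The migrating hydrogen carries -0.02 e on H1 at the reactant end of the path, and then -0.03 e on H1 at the transition state. The two bonds drawn as forming and breaking show H1-C8 with a bond order of 0.06 and B1-H1 with a bond order of 0.88. The two bonds at O9 carry C8-O9 with a bond order of 1.53 and B1-O9 with a bond order of 0.53.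

How far have the changing bonds come at this point? H1-C8 stands at 4% of its change in bond order, and B1-H1 stands at 9% of its change in bond order. The two forming and breaking bonds have made 6% of their change in bond order on average. The blind forecast that the transition state would be early holds: the transition state is early.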